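Which bonds have to be made and broken, by atom label, can be read from the drawing: `[H]/N=[CH:7]/[NH:6]C(=O)C(=C)C>>C=C(C)C(=O)[N:6]=[C:7]=N.[H][H]`. A hydrogen-hydrogen bond forms, a carbon-hydrogen bond breaks, a hydrogen-nitrogen bond breaks and a carbon-nitrogen single bond becomes a double bond: this pattern the step shares with the other members of its class, steps that start from one molecule, all from two public data sets, all recomputed at one level. Of a structure only the changing bonds, and which of them have an atom in common, decide on membership; 8 non-hydrogen atoms is the largest member's size.

The starting material is one molecule, a formamidine carrying an acyl group on nitrogen. N6 bears H6, C7 and the carbonyl carbon of a methacryloyl group: a carbonyl carbon joined to a carbon that carries a methyl group and a terminal methylene. C7 bears H7, N6 and, through a double bond, the second nitrogen, which carries one hydrogen of its own. The two hydrogens of interest stand on neighbouring atoms, one on carbon and one on nitrogen. H6-H7 forms, C7-H7 breaks and N6-H6 breaks, all in the same step, and N6-C7 rises to a double bond. At the saddle point H7, C7, N6 and H6 form a ring of four atoms. Two molecules come out of the step. One is molecular hydrogen, made of H7 and H6. The other is an acyl carbodiimide: C7 now bears double bonds to both nitrogens and no hydrogen, and N6 bears the acyl group and C7.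

One level throughout, B3LYP-D3(BJ)/def2-SVP, gas phase, geometries and harmonic frequencies included; in this class one molecule passes through the saddle point; each barrier is taken from the minimum at the reactant end of the path. Vibrations keep half a quantum each even at absolute zero: the zero-point energy; its change on the way to the saddle point goes into the barrier. A correction of -8.1 kcal/mol leads from this step's barrier of 92.4 kcal/mol in electronic energy to 84.3 kcal/mol with zero-point energy. Counted over 50 of the class's steps, the correction has a median of -6.8 kcal/mol; the middle four fifths reach from -8.1 kcal/mol to -6.3 kcal/mol; the step told here lies at the lower end of that range. To estimate a further step of this class, take 6.8 kcal/mol off its electronic barrier and expect to be within 1.3 kcal/mol, as for at least four in five counted steps. Applied here the rule yields 85.6 kcal/mol, the calculation 84.3 kcal/mol; that leaves 1.3 kcal/mol, which is inside the margin.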